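Read the drawing first: `C[C:1]1=[CH:4][CH:3]=[CH:9]C1.FC[CH:6]=[O:8]>>C[C@@:1]12C[C@@H:9]([CH:3]=[CH:4]1)[C@H:6](CF)[O:8]2`. C1 carries a methyl group in this member. The other member is the same reaction with a chloro group on C1, the diene `Cl[C:1]1=[CH:4][CH:3]=[CH:9]C1`, and the partner `[O:8]=[CH:6]CF` stays as it is. C6, the aldehyde carbon, carries the fluoromethyl group in both members. C9, the other end of the diene, carries only a hydrogen. Two bonds form, C9-C6 and C1-O8. The varied group stands directly on C1, an atom that gains a bond. Meanwhile C6-O8 drops to a single bond, C4-C1 drops to a single bond, C9-C3 drops to a single bond, and C3-C4 rises to a double bond.

The forecaster reasoned that the reaction would run on donation from the diene into the carbonyl partner. It thought a methyl group on C1 would raise the diene's occupied orbital and would put extra coefficient at that end, though the second point is probably mistaken, as such a methyl usually leaves the larger coefficient at the far end, C9. It reasoned that methyl would also steady the positive charge building at C1. A chloro group was thought to pull density away from C1 and to make that carbon a poorer partner for oxygen. The forecaster expected lone-pair repulsion between chlorine and the approaching oxygen to add a penalty. The forecaster expected the methyl member to have the lower barrier and guessed a size for the gap.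

Unless something else is named, an energy here is an electronic energy at ωB97M-V/def2-TZVP on geometries from B3LYP-D3(BJ)/def2-SVP in the gas phase and a barrier is counted from the separated molecules. As to the ordering of the two members, the blind forecast that the methyl member would have the lower barrier holds: the barrier in electronic energy above the separated molecules at ωB97M-V/def2-TZVP//B3LYP-D3(BJ)/def2-SVP in the gas phase for the methyl member, 14.7 kcal/mol, is lower than that for the chloro member, 17.7 kcal/mol. The blind forecast of 2.5 kcal/mol for the gap by which the methyl member would lie below the other, both barriers taken in electronic energy above the separated molecules at ωB97M-V/def2-TZVP//B3LYP-D3(BJ)/def2-SVP in the gas phase, came out 0.5 kcal/mol too small, which counts as a hit. Side by side, the barrier in electronic energy above the separated molecules at ωB97M-V/def2-TZVP//B3LYP-D3(BJ)/def2-SVP in the gas phase of the chloro member lies 3.0 kcal/mol above that of the methyl member.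

Now the transition states. The charges are IAO charges and the bond orders are of Wiberg's kind, in the IAO basis, at B3LYP-D3(BJ)/def2-SVP. The reacting atoms C1, C4, C3, C9, C6 and O8 form a ring of six atoms at the exo transition state of each member. C1-O8 is the bond to ask about, on the atom that holds the changed group, and C9-C6 is its partner. At the transition state of the methyl member, C1-O8 is less advanced than C9-C6. At the transition state of the chloro member, C9-C6 is further along than C1-O8. The transition state is central in both members. The two members are about the same in the C9-C6 distance, the C1-O8 distance, the charge on C9, the charge on C6 and the charge on O8, all at the transition state.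

Still open is C1 itself, where the group stands. The charge on C1 at the transition state of the chloro member, 0.10 e, is more negative than that at the transition state of the methyl member, 0.16 e.

The step ends at the bicyclic adducts, `C[C@]12C=C[C@H](C1)[C@H](CF)O2` for methyl and `FC[C@H]1O[C@]2(Cl)C=C[C@H]1C2` for chloro. The reaction energy in electronic energy between the separate, relaxed molecules of the two sides at ωB97M-V/def2-TZVP//B3LYP-D3(BJ)/def2-SVP in the gas phase for the chloro member, -15.1 kcal/mol, is higher than that for the methyl member, -16.5 kcal/mol. One more look at the barriers: the barrier in electronic energy above the separated molecules at B3LYP-D3(BJ)/def2-SVP in the gas phase for the chloro member, 13.4 kcal/mol, is higher than that for the methyl member, 10.7 kcal/mol.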